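In `C1C[N+:5]([O-:8])=[CH:1]C1.N#CC[N:2]=[CH2:3]>>N#CC[N:2]1[O:8][N:5]2CCC[C@H:1]2[CH2:3]1`, the nitrone carbon C1 carries one hydrogen and a ring methylene, and its neighbour N5 carries O8 and another ring methylene; on the imine, N2 carries the cyanomethyl group and C3 is a methylene end. The step drawn here, read from left to right, is a 1,3-dipolar cycloaddition of a nitrone to an imine. This way round is one of two ways in which these two partners could add; calculation alone does not settle which way such partners take in an experiment. The nitrone `[O-:8][N+:5]1=[CH:1]CCC1` is a five-membered ring of N5, C1 and three methylene carbons, with a double bond between N5 and C1; N5 bears the formal plus charge and O8 the formal minus charge. The imine `[CH2:3]=[N:2]CC#N` has its double bond between N2 and C3. Two bonds form: C1-C3 joins the nitrone carbon to the methylene end of the imine, and O8-N2 joins the oxygen to the imine nitrogen. C1-N5 drops to a single bond, and C3-N2 drops to a single bond. The transition state of this path has the exo shape. In the product `N#CC[N:2]1[CH2:3][C@@H:1]2CCC[N:5]2[O:8]1`, C1, C3, N2, O8 and N5 make a new five-membered ring, fused to the old one along C1-N5, and C1 is a stereocentre. As its zero a barrier has the separated molecules; every structure stays as optimised in the gas phase; a solvent model changes the energy alone; the level is B3LYP-D3(BJ)/def2-SVP throughout, and the kind of energy is electronic. This step's barrier is 10.3 kcal/mol in the gas phase and 13.6 kcal/mol in a conductor-like polarizable continuum model of acetonitrile, a shift of +3.3 kcal/mol with the change of medium. With 63 steps of this class counted, a median shift of +3.7 kcal/mol is found, and a span of +2.4 kcal/mol to +4.8 kcal/mol for eight of ten; this step does not belong to those counted and lies within that span; most steps with a note of their own were left out of such counts, and so was this one. If a further step of this class is in question, the estimate of the barrier in the conductor-like model of acetonitrile is the value in the gas phase plus 3.7 kcal/mol, in most cases within 1.3 kcal/mol (so far does the span reach from its median); such a margin leaves the continuum model's own error aside. Worked through for this step, 10.3 kcal/mol plus 3.7 kcal/mol equals 14.0 kcal/mol; computed in the conductor-like model of acetonitrile, the barrier is 13.6 kcal/mol, and that leaves 0.4 kcal/mol, inside the margin; without the 3.7 kcal/mol of the rule the gap is 3.3 kcal/mol.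

How often such an estimate holds was counted on some computed cases of the class; for further cases it may hold less often.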